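I start with the drawing: `Cc1ccc[c:4]([C:9](=[O:3])[N-:2][N+:1](C)(C)C)c1>>Cc1ccc[c:4]([N:2]=[C:9]=[O:3])c1.C[N:1](C)C`. C9 carries O3 and is bonded to the ring carbon C4. N2 sits next to C9 and bears the formal negative charge. N1 sits next to N2, bears the formal positive charge and carries three methyl groups. The ring also has a methyl group meta to C4. On the right, N2 stands on C4, and the amine with N1 has gone free. So C4-N2 forms, C4-C9 breaks and N2-N1 breaks. C9-N2 rises to a double bond.

The step drawn here, read from left to right, is a Curtius-type rearrangement of an N-acyl aminimide, the carbon group passing from the acyl carbon to nitrogen as the tertiary amine leaves.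

How high is the barrier of this step? Which number do I call the barrier once the kind of energy changes? Where does it stand at other levels, and in a continuum solvent?

I fix my convention now. Unless something else is named, an energy here is an electronic energy at ωB97M-V/def2-TZVP on geometries from B3LYP-D3(BJ)/def2-SVP in the gas phase and a barrier is counted from the minimum at the reactant end of the path. For this saddle point the calculation finds a barrier that comes to 37.9 kcal/mol in electronic energy above the minimum at the reactant end of the path at ωB97M-V/def2-TZVP//B3LYP-D3(BJ)/def2-SVP in the gas phase.

Now I keep the saddle point and change the kind of energy. With zero-point energy I get a barrier that comes to 33.9 kcal/mol in electronic energy with zero-point energy above the minimum at the reactant end of the path at ωB97M-V/def2-TZVP//B3LYP-D3(BJ)/def2-SVP in the gas phase. Enthalpy gives a barrier that comes to 34.9 kcal/mol in enthalpy above the minimum at the reactant end of the path at ωB97M-V/def2-TZVP//B3LYP-D3(BJ)/def2-SVP in the gas phase. Harmonic free energy brings me to a barrier that comes to 32.3 kcal/mol in free energy (harmonic, 1 atm) above the minimum at the reactant end of the path at ωB97M-V/def2-TZVP//B3LYP-D3(BJ)/def2-SVP in the gas phase.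

The low modes come next. The treatment after Grimme places the entropy of each vibration between that of a harmonic oscillator and that of a free rotor, closer to the rotor the softer the vibration, and it keeps zero-point energy and enthalpy harmonic. With it I have a barrier that comes to 32.7 kcal/mol in free energy (low modes after Grimme, 1 atm) above the minimum at the reactant end of the path at ωB97M-V/def2-TZVP//B3LYP-D3(BJ)/def2-SVP in the gas phase. A change of standard state leaves me with a barrier that comes to 32.7 kcal/mol in free energy (low modes after Grimme, 1 M) above the minimum at the reactant end of the path at ωB97M-V/def2-TZVP//B3LYP-D3(BJ)/def2-SVP in the gas phase. On the harmonic side I have a barrier that comes to 32.3 kcal/mol in free energy (harmonic, 1 M) above the minimum at the reactant end of the path at ωB97M-V/def2-TZVP//B3LYP-D3(BJ)/def2-SVP in the gas phase.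

I repeat part of this ladder at the level of the geometries. At B3LYP-D3(BJ)/def2-SVP in the gas phase, enthalpy in place of electronic energy lowers the barrier, counted from the minimum at the reactant end of the path, by 3.0 kcal/mol. At B3LYP-D3(BJ)/def2-SVP in the gas phase, free energy (low modes after Grimme, 1 atm) in place of electronic energy lowers the barrier, counted from the minimum at the reactant end of the path, by 5.2 kcal/mol.

Next I hold the structures and change the level. Keeping the structures of the saddle point and of the minima on both sides as B3LYP-D3(BJ)/def2-SVP gave them, the barrier in electronic energy above the minimum at the reactant end of the path in the gas phase is 34.3 kcal/mol at B3LYP-D3(BJ)/def2-SVP, 30.6 kcal/mol at B3LYP/6-31G(d), 39.7 kcal/mol at ωB97X-D/def2-SVP and 37.9 kcal/mol at ωB97M-V/def2-TZVP. I write each shift out against the level of the geometries. With B3LYP-D3(BJ)/def2-SVP as the reference, B3LYP/6-31G(d)//B3LYP-D3(BJ)/def2-SVP gives a barrier, counted from the minimum at the reactant end of the path, that is 3.7 kcal/mol lower, in electronic energy in the gas phase. With B3LYP-D3(BJ)/def2-SVP as the reference, ωB97X-D/def2-SVP//B3LYP-D3(BJ)/def2-SVP gives a barrier, counted from the minimum at the reactant end of the path, that is 5.4 kcal/mol higher, in electronic energy in the gas phase.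

Last comes the continuum solvent. Going from the gas phase to a conductor-like polarizable continuum model of acetonitrile at B3LYP-D3(BJ)/def2-SVP, in electronic energy, raises the barrier, counted from the minimum at the reactant end of the path, by 4.4 kcal/mol. Going from the gas phase to the SMD (solvation model based on density) continuum model of acetonitrile at B3LYP-D3(BJ)/def2-SVP, in electronic energy, raises the barrier, counted from the minimum at the reactant end of the path, by 4.5 kcal/mol. A second pair of shifts comes next. Going from the gas phase to a conductor-like polarizable continuum model of toluene at B3LYP-D3(BJ)/def2-SVP, in electronic energy, raises the barrier, counted from the minimum at the reactant end of the path, by 2.4 kcal/mol. Going from the gas phase to the SMD (solvation model based on density) continuum model of toluene at B3LYP-D3(BJ)/def2-SVP, in electronic energy, raises the barrier, counted from the minimum at the reactant end of the path, by 1.8 kcal/mol.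

Where does the step lead?

I find a reaction energy that comes to -28.0 kcal/mol in electronic energy between the minima at the two ends of the path at B3LYP-D3(BJ)/def2-SVP in the gas phase.

I also find a reaction energy that comes to -23.4 kcal/mol in electronic energy between the minima at the two ends of the path at ωB97M-V/def2-TZVP//B3LYP-D3(BJ)/def2-SVP in the gas phase.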